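Both reactions start from the same azide, `COC(=O)[N:9]=[N+:6]=[N-:5]`, with the methyl ester group on N9 and the open end at N5. The ethoxy member is drawn `COC(=O)[N:9]=[N+:6]=[N-:5].CCO[C:8]1=[CH:2]CCC1>>CCO[C@@:8]12CCC[C@@H:2]1[N:9](C(=O)OC)[N:6]=[N:5]2`, and the methoxymethyl member `COC(=O)[N:9]=[N+:6]=[N-:5].COC[C:8]1=[CH:2]CCC1>>COC[C@:8]12CCC[C@H:2]1[N:9](C(=O)OC)[N:6]=[N:5]2`. Each alkene is a cyclopentene with its double bond between C2 and C8. C2 carries one hydrogen, and C8 carries the group that varies. In the ethoxy member an oxygen sits directly on C8, while in the methoxymethyl member a methylene stands between C8 and the oxygen. N9-C2 forms and N5-C8 forms, and C2-C8 and N6-N9 each drop to a single bond, closing a five-membered ring of two carbons and three nitrogens. The varied group therefore sits on an atom that gains a bond.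

From the structures one would expect the ethoxy oxygen to feed electrons strongly into the double bond. The forecaster reasoned that the electron-poor azide should then meet a well-matched alkene. The methoxymethyl group was thought to act as an ordinary alkyl group with a remote oxygen. The forecaster expected the ethoxy member to have the clearly lower barrier, and it guessed a definite size for the gap.

The setting, unless another is named: electronic energy, ωB97M-V/def2-TZVP//B3LYP-D3(BJ)/def2-SVP, the gas phase, with a barrier measured from the separated molecules. The blind forecast that the ethoxy member would have the lower barrier does not hold: the barrier in electronic energy above the separated molecules at ωB97M-V/def2-TZVP//B3LYP-D3(BJ)/def2-SVP in the gas phase for the ethoxy member, 24.2 kcal/mol, is higher than that for the methoxymethyl member, 18.5 kcal/mol. As for the size of the gap, the blind forecast of 5.0 kcal/mol for the gap by which the ethoxy member would lie below the other, both barriers taken in electronic energy above the separated molecules at ωB97M-V/def2-TZVP//B3LYP-D3(BJ)/def2-SVP in the gas phase, came out 10.7 kcal/mol too large. From one member to the other, the barrier in electronic energy above the separated molecules at ωB97M-V/def2-TZVP//B3LYP-D3(BJ)/def2-SVP in the gas phase of the ethoxy member lies 5.7 kcal/mol above that of the methoxymethyl member. For a second look at the same pair, the barrier in electronic energy above the separated molecules at B3LYP-D3(BJ)/def2-SVP in the gas phase for the ethoxy member, 15.9 kcal/mol, is higher than that for the methoxymethyl member, 11.0 kcal/mol. Where the step ends, with the new ring closed, the reaction energy in electronic energy between the separate, relaxed molecules of the two sides at ωB97M-V/def2-TZVP//B3LYP-D3(BJ)/def2-SVP in the gas phase for the methoxymethyl member, -36.3 kcal/mol, is lower than that for the ethoxy member, -33.4 kcal/mol.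

Now the transition states, where the ring of five reacting atoms is taking shape. Here by bond order is meant the Wiberg bond order in the IAO basis, by charge the IAO charge, at B3LYP-D3(BJ)/def2-SVP. Start with the two new bonds and the azide nitrogen that carries the ester: the two members are about the same in the share of its change in bond order that N9-C2 has made, the share of its change in bond order that N5-C8 has made and the charge on N9, all at the transition state. On the position along the path, the transition state is early in both members.

The charges on the other reacting atoms come next, beginning with C8, the atom that holds the varied group. Here the charge on C8 at the transition state of the methoxymethyl member, -0.01 e, is more negative than that at the transition state of the ethoxy member, 0.19 e. Across the old double bond, at C2, the charge on C2 at the transition state of the methoxymethyl member, -0.08 e, is more positive than that at the transition state of the ethoxy member, -0.11 e. At N5, the azide end that meets C8, the charge on N5 at the transition state of the ethoxy member, -0.17 e, is more negative than that at the transition state of the methoxymethyl member, -0.13 e. And how does the barrier go with the charge on N5?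

In this pair the lower barrier in electronic energy above the separated molecules at ωB97M-V/def2-TZVP//B3LYP-D3(BJ)/def2-SVP in the gas phase goes with the less negative charge on N5 at the transition state.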